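`COC[C@@H:1]1[CH:5]=[CH:7][CH2:6][O:3][S@:9]1=O>>COC/[CH:1]=[CH:5]/[CH:7]=[CH2:6].O=[S:9]=[O:3]`

`CC(=O)c1ccc([C@H:1]2[CH:5]=[CH:7][CH2:6][O:3][S@@:9]2=O)cc1>>CC(=O)c1ccc(/[CH:1]=[CH:5]/[CH:7]=[CH2:6])cc1.O=[S:9]=[O:3]`

The two reactions shown share their class: either one, taken from left to right as drawn, is a retro-hetero-Diels-Alder loss of sulfur dioxide from a sultine to a diene.

A single group separates the two reactions: on C1, the methoxymethyl member carries a methoxymethyl group where the 4-acetylphenyl member carries a 4-acetylphenyl group. On the left-hand side of each reaction stands one molecule, a sultine with a ring of six atoms, running C1, C5, C7, C6, O3, S9 and back to C1; S9 also bears a second oxygen outside the ring, and C5 and C7 share the ring's double bond. On the right-hand side stand two molecules: an open-chain diene, with C1 and C6 as its ends, and sulfur dioxide, which holds S9, O3 and that second oxygen. In both reactions the C1-S9 bond and the C6-O3 bond break. C1-C5 rises to a double bond, C7-C6 rises to a double bond and O3-S9 rises to a double bond, while C5-C7 drops to a single bond. The changed group sits directly on C1, an atom whose bonds change, on both sides: on the left C1 is bonded to S9 and C5, and on the right it is the diene end double-bonded to C5. The methoxymethyl group is attached through its methylene carbon, and its oxygen stands next to that carbon. The 4-acetylphenyl group is attached through a ring carbon, and its acetyl group stands at the para position of that ring.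

The four numbers rest on the structures optimised at B3LYP-D3(BJ)/def2-SVP; one definition serves both members: right-hand side less left-hand side, taken between the separate, relaxed molecules of the two sides; lower means more negative or less positive, and a lower member is named only where the two differ by more than 1.0 kcal/mol; neither the kind of energy nor the medium changes: each number is an electronic reaction energy in the gas phase.

The reaction energies at M06-2X/def2-TZVP are 10.8 kcal/mol (the methoxymethyl member) and 7.4 kcal/mol (the 4-acetylphenyl member), so that the 4-acetylphenyl member lies 3.4 kcal/mol lower.

At ωB97M-V/def2-TZVP, 8.7 kcal/mol is computed as the reaction energy of the methoxymethyl member, 6.0 kcal/mol as that of the 4-acetylphenyl member: a difference of 2.7 kcal/mol, and the 4-acetylphenyl member lies lower.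

The 4-acetylphenyl member's reaction energy less the methoxymethyl member's equals the energy of an exchange on paper, in which the 4-acetylphenyl member's reaction runs forwards and the methoxymethyl member's backwards.

On going from M06-2X/def2-TZVP to ωB97M-V/def2-TZVP the reaction energy of the methoxymethyl member shifts by -2.1 kcal/mol, the one of the 4-acetylphenyl member by -1.4 kcal/mol; the difference reads -3.4 kcal/mol at M06-2X/def2-TZVP and -2.7 kcal/mol at ωB97M-V/def2-TZVP and so changes by 0.7 kcal/mol.

The count for this class covers 240 pairs built from 221 reactions: by size, reaction energies shift by 1.9 kcal/mol in the median and differences change by 0.2 kcal/mol; eight in ten differences change by no more than 0.7 kcal/mol; for the 108 pairs that can be ranked at M06-2X/def2-TZVP, the ranking at ωB97M-V/def2-TZVP is the same in 101, reversed in none and too close to call in 7; this pair is part of that count.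

On a further pair from this class, take the difference as it stands at M06-2X/def2-TZVP and use that value at ωB97M-V/def2-TZVP: eight pairs out of ten stay within 0.7 kcal/mol; the lower member stays the lower in 101 of 108 pairs that can be ranked; for a single reaction energy the median shift is 1.9 kcal/mol, two times the difference's 0.2 kcal/mol or more; whether either level is right in itself, these counts do not say.

Held against that rule, this pair's difference changes by 0.7 kcal/mol, within the rule's 0.7 kcal/mol; the 4-acetylphenyl member stays the lower member, at M06-2X/def2-TZVP and at ωB97M-V/def2-TZVP.

How often such an estimate holds was counted on some computed cases of the class; for further cases it may hold less often.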